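`[Au+:2]<-1(<-[C:4]2N(c3c(C)cc(C)cc3C)CCN2c2c(cc(cc2C)C)C)<-[C:1](c2c(ccc(C(=O)Oc3ccc4c(c3)C(=O)N(C)C4=O)c2)[NH2:5])#[C:3]1C`

What stays the same on both sides of this step is the periphery: the ester on the aryl ring with its methylated phthalimide, the methyl on C3, and the bond Au2-C4. The whole step reads: `[Au+:2]<-1(<-[C:4]2N(c3c(C)cc(C)cc3C)CCN2c2c(cc(cc2C)C)C)<-[C:1](c2c(ccc(C(=O)Oc3ccc4c(c3)C(=O)N(C)C4=O)c2)[NH2:5])#[C:3]1C>>[Au:2](<-[C:4]1N(CCN1c1c(cc(cc1C)C)C)c1c(cc(cc1C)C)C)[C:1]1=[C:3]([NH2+:5]c2c1cc(cc2)C(Oc1cc2c(C(=O)N(C)C2=O)cc1)=O)C`. The step is the attack of an ortho heteroatom on an aryl alkyne bound to gold. At the start Au2 carries a dimesityl imidazolidinylidene carbene. A neural network potential named OrbMol v2 yielded both geometries and energies. In the start, Au2 holds C1 and C3 side-on, C1-C3 is an alkyne, and the amino nitrogen N5 hangs on the aryl ring that carries C1. In the end form, Au2 keeps C1 alone of those carbons, C1-C3 is an alkene link, and N5, now an ammonium centre, shares a new ring with C1, C3 and the aryl carbons, an indole frame. As drawn, C3-N5 forms while Au2-C3 breaks.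

The drawing leaves the path itself open. How far apart are C3 and N5 at the top, and how much of the hold on C3 remains there? Does gold settle onto C1 early, and does the alkyne link already stretch at the top? Does the axis through gold stay straight? What does the crossing cost, and on which side of the start does the end form lie?

The new link and the old one come first. C3-N5 is 2.27 Å at the top and 1.52 Å at the finish. Au2-C3 is 2.24 Å at the outset, 2.72 Å at the top and 3.03 Å at the finish. The gold shifts its hold along the alkyne. Au2-C1 runs from 2.23 Å at the outset to 2.08 Å at the top and to 2.04 Å at the finish. At the outset the angle Au2-C1-C3 is 74°, at the top 107°, at the finish 127°. The alkyne link and the carbene side complete the picture. At the top C1-C3 measures 1.26 Å; it is 1.23 Å at the outset and 1.33 Å at the finish. At the top the angle C4-Au2-C1 is 176°, at the finish 178°. Au2-C4 is 2.04 Å at the outset, 2.03 Å at the top and 2.04 Å at the finish.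

OrbMol v2 approximates ωB97M-V/def2-TZVPD, and a small network taught at that level on similar steps corrected its electronic energies. The whole is a cation with one charge, taken without a counterion. Barriers count from the starting form, in gas-phase electronic energy. The forward path crosses a 15.4 kcal/mol barrier. The path began from one starting conformer. Counted from the start, the final form is 3.8 kcal/mol lower. That end form sits behind a barrier of 19.2 kcal/mol for the way back. Zero-point energy is left out of the electronic energies.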